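`[F:8][C:3][F:1].CC(C)(c1ccc(C(F)(F)F)cc1)[C:2]#[CH:9]>>CC(C)(c1ccc(C(F)(F)F)cc1)[C:2]1=[CH:9][C:3]1([F:8])[F:1]`

`[F:8][C:3][F:1].COc1ccccc1C(C)(C)[C:2]#[CH:9]>>COc1ccccc1C(C)(C)[C:2]1=[CH:9][C:3]1([F:8])[F:1]`

The pair shown is made of two reactions of a single class: from left to right as drawn, an addition of a singlet carbene to an alkyne (a cyclopropene forms) each time.

The 4-(trifluoromethyl)phenyl member and the 2-methoxyphenyl member have the same carbene on the left-hand side, with C3 bearing F8 and F1, and in each the second molecule is a terminal alkyne whose triple bond joins C2 to C9. C9 carries a hydrogen; C2 carries a quaternary carbon with two methyl groups and a substituted phenyl ring. On the right-hand side of each reaction stands one molecule, in which C2, C9 and C3 make up a three-membered ring. Two bonds are new there, C3-C9 and C3-C2. No link between labelled atoms is gone: C2 and C9 are joined by a triple bond on the left-hand side and by a double bond in the ring on the right-hand side.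

The one group that is changed is the substituent on the phenyl ring. In the 4-(trifluoromethyl)phenyl member, a trifluoromethyl group stands on the ring carbon opposite the one bonded to the quaternary carbon. In the 2-methoxyphenyl member, a methoxy group stands on the ring carbon adjacent to that one. The quaternary carbon is the neighbour of C2, and the phenyl ring is attached to it, so on both sides of each reaction the changed group sits further off, neither on an atom whose bonds change nor next to one.

Only the medium changes; the reaction energies stay electronic and at B3LYP-D3(BJ)/def2-SVP; two reaction energies within 1.0 kcal/mol of each other are too close to call; otherwise the more negative one is named as the lower; the same structures, those optimised in the gas phase, are used in both media; right-hand side less left-hand side, taken between the separate, relaxed molecules of the two sides: that is either member's reaction energy.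

Taken in the gas phase, the reaction energy is -58.3 kcal/mol in the 4-(trifluoromethyl)phenyl member's case and -60.1 kcal/mol in the 2-methoxyphenyl member's: the 2-methoxyphenyl member is lower in reaction energy by 1.8 kcal/mol.

For the reaction energy in a conductor-like polarizable continuum model of acetonitrile the calculation returns -58.1 kcal/mol for the 4-(trifluoromethyl)phenyl member and -59.8 kcal/mol for the 2-methoxyphenyl member: the 2-methoxyphenyl member is lower in reaction energy by 1.7 kcal/mol.

Run the 2-methoxyphenyl member's reaction forwards and the 4-(trifluoromethyl)phenyl member's backwards, on paper: the energy of that exchange is the 2-methoxyphenyl member's reaction energy less the 4-(trifluoromethyl)phenyl member's.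

The step from the gas phase to the conductor-like model of acetonitrile changes the reaction energy of the 4-(trifluoromethyl)phenyl member by +0.2 kcal/mol and that of the 2-methoxyphenyl member by +0.3 kcal/mol; that takes the difference from -1.8 kcal/mol to -1.7 kcal/mol: a change of 0.1 kcal/mol.

For 177 pairs from 135 reactions of the class, the median sizes are 0.4 kcal/mol for the shift of a reaction energy and 0.3 kcal/mol for the change of a difference; in eight pairs out of ten the change stays at 0.7 kcal/mol or less; ranking is possible in the gas phase for 79 pairs: in the conductor-like model of acetonitrile the ranking comes out the same in 67, opposite in none, too close to call in 12; that count includes this pair.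

For one more pair from the class, estimate the difference in the conductor-like model of acetonitrile by the one in the gas phase; eight times out of ten the two lie within 0.7 kcal/mol; the lower member stays the lower in 67 of 79 pairs that can be ranked; for a single reaction energy the median shift is 0.4 kcal/mol, above the difference's 0.3 kcal/mol yet under two times that; agreement between the two settings is counted; the accuracy of the continuum model is a separate matter.

This pair's own difference changes by 0.1 kcal/mol between the two settings, within the rule's 0.7 kcal/mol; and the 2-methoxyphenyl member keeps the lower reaction energy from the gas phase to the conductor-like model of acetonitrile.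

How often such an estimate holds was counted on some computed cases of the class; for further cases it may hold less often.

B3LYP-D3(BJ)/def2-SVP puts the gas-phase reaction energies too low: on the same geometries ωB97M-V/def2-TZVP gives -50.7 kcal/mol for the 4-(trifluoromethyl)phenyl member and -52.7 kcal/mol for the 2-methoxyphenyl member.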